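Groups at the reacting atoms, straight off the drawing `C/[CH:4]=[CH:8]\[CH2:9][O:6]O>>C[CH:4]([O:6]O)[CH:8]=[CH2:9]`: a methyl group on C4, a lone hydrogen on C8, two hydrogens on C9, and on O6 the second oxygen of the hydroperoxide group, which carries the hydrogen. What changes in this step is this: a carbon-oxygen bond forms, a carbon-oxygen bond breaks, a carbon-carbon single bond becomes a double bond and a carbon-carbon double bond becomes a single bond; the class of this step holds steps that start from one molecule, taken from two public data sets and computed anew, that share one pattern of such changes with it. For the class it counts which bonds change and which of them share an atom, nothing else in the molecule; no member has more than 10 non-hydrogen atoms. The reactant is a hydroperoxide on an open chain of four carbons: C9 is a methylene carbon joined to C8 and to O6, and the double bond between C4 and C8 stands next to it. The drawing has the methyl group and C9 on the same side of that double bond. O6 sits three bonds away from C4, counted along the chain through C9 and C8. Note to self: the hydroperoxide group has to shift from one end of the three-carbon unit to the other. C4-O6 forms and C9-O6 breaks. C8-C4 drops to a single bond and C9-C8 rises to a double bond. At the saddle point the reacting atoms C4, C8, C9 and O6 form a ring of four atoms. The product is a branched hydroperoxide: C4 now bears O6 beside its methyl group and hydrogen, and C9 is a terminal methylene end. Electronic energies in the gas phase, barriers from the minimum at the reactant end of the path; both levels on geometries from B3LYP-D3(BJ)/def2-SVP. 51.9 kcal/mol at B3LYP/def2-SVP, 51.0 kcal/mol at B3LYP-D3(BJ)/def2-SVP: this step's barrier moves by -0.9 kcal/mol between the two. Over 302 steps of the class, computed alike, that change has a median of -0.4 kcal/mol; its middle eight tenths run from -1.1 kcal/mol to +0.2 kcal/mol: this step lies inside that span. The class's median move is small, -0.4 kcal/mol, so it is the allowance that counts; the barrier at B3LYP-D3(BJ)/def2-SVP of a next step computed alike is estimated by its barrier at B3LYP/def2-SVP with the class's median added, give or take 0.7 kcal/mol: eight of ten or more of the counted steps lay inside. Left as it stands, this step's 51.9 kcal/mol at B3LYP/def2-SVP lies 0.9 kcal/mol from its barrier at B3LYP-D3(BJ)/def2-SVP; the sum with the median, 51.5 kcal/mol, is 0.5 kcal/mol off, within the allowance. This step is itself among the 302 steps counted.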